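Student: How do I work out how high the barrier is for this carbamoyl shift, and what the two changing distances are at the saddle point?

Here is the problem. The reaction is `N[C:1](=O)[C@H:7](O)[C:8](O)=[O:5]>>N[C:1](=O)[O:5]/[C:8](O)=[CH:7]/O`. Asked for are the barrier and the lengths of C1-O5 and C7-C1 at the transition state. On the convention: barriers are counted from the reactant as the data set optimised it on its own; unless something else is named they are given in electronic energy, in the gas phase, at B3LYP-D3/TZVP. The energies are the RGD1 data set's own, at B3LYP-D3/TZVP; the set assigned the saddle point to this reaction with a trained classifier and reports no path followed from it at a DFT level; bond orders and charges are ours, at B3LYP-D3(BJ)/def2-SVP on the data set's geometries.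

Begin with the drawn structures. In the reactant, C1 is the amide carbon and it is bonded to C7, the carbon that bears a hydroxyl group. C7 is also bonded to C8, the carbon of the carboxylic acid group, and O5 is the doubly bonded oxygen of that group. In the product, C1 sits on O5. Between the two pictures C1-O5 forms and C7-C1 breaks. C7-C8 rises to a double bond, and C8-O5 drops to a single bond. No hydrogen changes its place. The reacting atoms C1, C7, C8 and O5 form a ring of four atoms at the saddle point.

What would one expect from this alone? The forecaster reasoned that a four-membered arrangement asks the migrating carbon to hold partial bonds to a carbon and to an oxygen at once. It thought the amide group would ease this somewhat, because its nitrogen lone pair should stabilise a partly positive C1. The forecaster concluded that the shift should still demand much activation energy when no catalyst helps. The forecaster judged the product to be the less stable side, so it expected a fairly short forming bond and an appreciably stretched breaking bond. The carbon-carbon distance should be the longer of the two, it thought.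

Now the barrier. The calculation gives a 71.6 kcal/mol barrier in electronic energy at B3LYP-D3/TZVP in the gas phase (above the reactant as the data set optimised it on its own). On the height: the blind forecast of 48.0 kcal/mol for the barrier in electronic energy at B3LYP-D3/TZVP in the gas phase (above the reactant as the data set optimised it on its own) came out 23.6 kcal/mol too low. For the balance between the two sides the calculation gives a reaction energy of 23.1 kcal/mol in electronic energy at B3LYP-D3/TZVP in the gas phase (between the molecules of the two sides, each as the data set optimised it on its own). For the way back it gives a 48.5 kcal/mol reverse barrier in electronic energy at B3LYP-D3/TZVP in the gas phase (above the product as the data set optimised it on its own).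

Next the geometry. The calculated saddle point shows C1-O5 at 1.83 Å and C7-C1 at 2.21 Å at the transition state. For the forming bond, the forecast of 1.92 Å for C1-O5 came out 0.09 Å too long, which counts as a hit. For the breaking bond, the forecast of 2.08 Å for C7-C1 came out 0.13 Å too short, which counts as a hit.

How far has each bond come? A word on the measures: charges are IAO charges and bond orders are Wiberg bond orders in the IAO basis, at B3LYP-D3(BJ)/def2-SVP on the data set's geometries. The calculation finds C1-O5 with a bond order of 0.40 at the transition state and C7-C1 with a bond order of 0.26. As shares of the change: C1-O5 stands at 41% of its change in bond order, and C7-C1 stands at 72% of its change in bond order. Comparing the two in this one picture, at the transition state, C7-C1 is further along than C1-O5. The other two ring bonds appear as C7-C8 with a bond order of 1.32 at the transition state and C8-O5 with a bond order of 1.25. On where the saddle point stands between the two sides: the transition state is central. The migrating carbon carries a charge of 0.53 e on C1 at the transition state, and its two neighbours carry a charge of -0.10 e on C7 and a charge of -0.50 e on O5.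

The answer: a barrier of 71.6 kcal/mol in electronic energy at B3LYP-D3/TZVP in the gas phase (above the reactant as the data set optimised it on its own); C1-O5 at 1.83 Å and C7-C1 at 2.21 Å at the transition state.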